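`C/[N:6]=[CH:9]/[C:8](C1CCC1)=[CH:4]\[O:5][C:2](C)=O`

Start with the bonds N6-C2 and O5-C2 in `C/[N:6]=[CH:9]/[C:8](C1CCC1)=[CH:4]\[O:5][C:2](C)=O>>C[N:6](/[CH:9]=[C:8](/C1CCC1)[CH:4]=[O:5])[C:2](C)=O`: which one has to be made, and which one broken? The step drawn here, read from left to right, is a 1,5-shift of an acyl group from oxygen to nitrogen. You make N6-C2 and you break O5-C2, with the acetyl carbon C2 passing from O5 to N6. What do you see at the reacting atoms of the reactant? N6 carries a methyl group and a double bond to C9: this end is an imine. C9 bears one hydrogen and is joined to C8. C8 carries a cyclobutyl group and a double bond to C4, and C4 bears one hydrogen and O5, the oxygen of an enol acetate. And the product? N6 now holds three carbons, the methyl carbon, C2 and C9, as the nitrogen of an amide. Along the chain, N6-C9 drops to a single bond, C9-C8 rises to a double bond, C8-C4 drops to a single bond and C4-O5 rises to a double bond. C4 is now the carbon of an aldehyde. Barriers are heights above the reactant at its lowest located minimum; the barriers told here are electronic energies, all at B3LYP-D3(BJ)/def2-SVP; the structures are the gas-phase ones throughout, and a solvent model is laid on them in single-point calculations. The barrier of this step is 14.3 kcal/mol in the gas phase, 11.3 kcal/mol in a conductor-like polarizable continuum model of acetonitrile; the shift with the change of medium is -3.0 kcal/mol. Looking at all 155 counted steps of this class, the shifts centre on a median of -1.8 kcal/mol, with eight of ten inside -2.9 kcal/mol to -0.5 kcal/mol; this step belongs to those counted and lies below that span. As for a further step of this class, the barrier in the gas phase less 1.8 kcal/mol serves as the estimate of the one in the conductor-like model of acetonitrile, in most cases within 1.3 kcal/mol, the span's greatest distance from the median; what the margin covers is the shift's spread among the counted steps, not a model's error; the margin of this class is larger than half of its median shift (1.3 kcal/mol against 1.8 kcal/mol): in eight of ten counted steps the barrier shifts the same way, by -2.9 kcal/mol at one end and -0.5 kcal/mol at the other. This step's barrier by the rule is 14.3 kcal/mol less 1.8 kcal/mol, which is 12.5 kcal/mol, beside 11.3 kcal/mol computed in the conductor-like model of acetonitrile; the two lie 1.2 kcal/mol apart, inside the margin; the barrier in the gas phase, left as it is, lies 3.0 kcal/mol from the value computed in the conductor-like model of acetonitrile; the margin goes by the span's longer side, so a step past the end that lies nearer the median may still be inside it.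

How often such an estimate holds was counted on some computed cases of the class; for further cases it may hold less often.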